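Bonds to make and break in `c1ccc([C:1]2=[C:6](c3ccncc3)[C:3](=[O:8])[C:7](=[O:4])[O:5]2)cc1>>[O+:4]#[C-:7].c1ccc([C:1](=[O:5])[C:6](c2ccncc2)=[C:3]=[O:8])cc1`: O5-C7 and C7-C3 break, and nothing new forms between atoms that start apart. As drawn, from left to right, this step is a loss of carbon monoxide from a furan-2,3-dione to an alpha-oxoketene.

The reactant's five-membered ring runs O5, C1, C6, C3, C7 and back to O5. C1 carries a phenyl group and is double-bonded to C6. C6 carries a pyridine ring, attached through the ring carbon para to the nitrogen. C3 is a ketone carbon bearing O8, with C6 and C7 as its neighbours in the ring. O5 is the ring oxygen, with C1 and C7 as its two partners, and C7 with O4 is the carbonyl of a cyclic ester.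

Cut O5-C7 and C7-C3, and C7 comes away with O4 alone. That pair is the carbon monoxide, drawn with a formal plus on O4 and a formal minus on C7, and C7-O4 goes from a double bond to a triple bond. The rest is now an open chain running from C1 through C6 to C3. O5-C1 rises to a double bond, which makes C1 a carbonyl carbon bearing the phenyl group and C6. C6-C1 drops to a single bond. C3-C6 rises to a double bond, and C3 ends as the middle carbon of the ketene unit, double-bonded to both C6 and O8. C6 ends with three partners: C1, C3 and the pyridine ring.

No structure was relaxed in a solvent model: each such model acts on the gas-phase geometries as they are; as its zero a barrier has the reactant at its lowest located minimum; barriers are told in electronic energy, at B3LYP-D3(BJ)/def2-SVP. This step has a barrier of 33.1 kcal/mol in the gas phase and one of 36.0 kcal/mol in a conductor-like polarizable continuum model of acetonitrile, a shift of +2.9 kcal/mol with the change of medium. Among the steps counted for the class, 368 in all, the barrier shifts by a median of +3.1 kcal/mol, in eight of ten steps by +1.8 kcal/mol to +3.7 kcal/mol; this step belongs to those counted and lies within that span. With a further step of the class in view, to get the barrier in the conductor-like model of acetonitrile, add 3.1 kcal/mol to the one in the gas phase, plus or minus 1.3 kcal/mol, the span's greatest distance from the median; such a margin leaves the continuum model's own error aside. For the step at hand, 33.1 kcal/mol plus 3.1 kcal/mol gives 36.2 kcal/mol, beside 36.0 kcal/mol computed in the conductor-like model of acetonitrile; the two lie 0.2 kcal/mol apart, inside the margin; had nothing been added, 2.9 kcal/mol would lie between the two.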